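`C=C[N:1]=[N+:2]=[N-:5].FC[C:4]#[CH:9]>>C=C[n:1]1[n:2][n:5][c:4](CF)[cH:9]1`

`C=C[N:1]=[N+:2]=[N-:5].CC(=O)OCC[C:4]#[CH:9]>>C=C[n:1]1[n:2][n:5][c:4](CCOC(C)=O)[cH:9]1`

Each of the two reactions drawn here, read from left to right, is a 1,3-dipolar cycloaddition of an azide to an alkyne.

The single change between the two structures lies in the alkyne: its methylene carbon carries a fluorine atom in the fluoro member and an acetoxymethyl group in the acetoxymethyl member. This methylene carbon is bonded to C4, so the changed group stands one carbon away from a reacting atom. In the acetoxymethyl member, the group is a second methylene bonded to the oxygen of an acetate ester. The alkyne is terminal in both members: C9 carries a hydrogen atom, and C4 carries the side chain. The other molecule is the same in both members. It is vinyl azide, with the vinyl group on N1, N2 in the middle of the azide chain and N5 at its free end. Two bonds form in each reaction, N1-C9 and N5-C4, and each joins one end of the azide to one alkyne carbon. Neither reaction breaks a bond: N1, N2 and N5 stay linked in a chain, and C4 stays bonded to C9. Each product is a triazole with a five-membered ring. The ring runs N1, N2, N5, C4, C9, and it keeps the vinyl group on N1 and the side chain on C4.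

The zero of both barriers is the separated molecules; the numbers compared are barriers at B3LYP-D3(BJ)/def2-SVP in the gas phase; a gap is called only where it is larger than 1.0 kcal/mol; no structure is optimised anew for the other kind of energy: geometries and harmonic frequencies are those of B3LYP-D3(BJ)/def2-SVP; the free energies are for 298.15 K, each molecule taken as an ideal gas at 1 atm; at the saddle point the two molecules move as one: of two molecules' translation and rotation only one molecule's is left, and the free energy counts that loss where the electronic energy does not.

In electronic energy the barrier is 12.2 kcal/mol for the fluoro member and 14.2 kcal/mol for the acetoxymethyl member; the fluoro member's is the lower by 2.0 kcal/mol.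

The barriers in free energy are 24.0 kcal/mol for the fluoro member and 26.6 kcal/mol for the acetoxymethyl member; the gap is 2.6 kcal/mol, and the lower barrier is the fluoro member's.

The change from electronic energy to free energy moves the fluoro member's barrier by +11.8 kcal/mol and the acetoxymethyl member's by +12.4 kcal/mol; with its sign, as the acetoxymethyl member's barrier less the fluoro member's, the gap reads +2.0 kcal/mol and then +2.6 kcal/mol: a move of 0.6 kcal/mol.

Taking the counted pairs of the class together, 420 pairs of 327 reactions, barriers move by 12.5 kcal/mol in the median, gaps by 0.5 kcal/mol, each taken without its sign; in eight of ten pairs the gap moves by 1.0 kcal/mol at most; the order that is called in electronic energy, in 226 pairs, stands in free energy in 165, is turned round in 3 and is too close to call in 58; the count takes in this pair too.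

Should a further pair of this class come up, carry the gap over from electronic energy to free energy unchanged and allow 1.0 kcal/mol, which covers eight cases of ten; the barriers themselves move at least twice as far: 12.5 kcal/mol in the median against 0.5 kcal/mol; these numbers leave aside how near the harmonic treatment comes to the truth.

This pair's own move of the gap, 0.6 kcal/mol, lies within the 1.0 kcal/mol that covers eight cases of ten; and the order stands: the lower barrier is the fluoro member's in electronic energy and in free energy.

How often such an estimate holds was counted on some computed cases of the class; for further cases it may hold less often.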